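`C/[C:6](N)=[C:9](\N)C[C:4](=O)[OH:3]`

The bonds of this step change in a ring of four atoms at the saddle point, C4, O3, C6 and C9, and the reaction as drawn is `C/[C:6](N)=[C:9](\N)C[C:4](=O)[OH:3]>>C[C:6](N)([OH:3])[C:9]1(N)C[C:4]1=O`. The steps classed with this one are steps that start from one molecule, taken from a public data set and computed anew; they share one pattern of bonds with it: a carbon-carbon bond forms, a carbon-oxygen bond forms, a carbon-oxygen bond breaks and a carbon-carbon double bond becomes a single bond. Of a structure only the changing bonds, and which of them have an atom in common, decide on membership; 10 non-hydrogen atoms is the largest member's size. The reactant is a single open-chain molecule, a carboxylic acid whose carbon C4 carries the carbonyl oxygen and the hydroxyl oxygen O3. A methylene group links C4 to C9, one end of a carbon-carbon double bond. C9 bears an amino group and that methylene group; C6, the other end of the double bond, bears an amino group and a methyl group. Between these atoms, C4-C9 forms, C6-O3 forms, C4-O3 breaks, and C9-C6 drops to a single bond. The product is a cyclopropanone: the new C4-C9 bond closes a ring of three carbons, made up of C4, the methylene carbon and C9. In this ring C4 is the carbonyl carbon, and C9 bears an amino group and the side chain that starts at C6. C6 now bears the hydroxyl group of O3 in addition to its amino and methyl groups. Measured from the minimum at the reactant end of the path, the two barriers share one level, B3LYP-D3(BJ)/def2-SVP in the gas phase, which also gave geometries and harmonic frequencies; in this class one molecule passes through the saddle point. At absolute zero the vibrations still hold energy, the zero-point energy; its change up to the saddle point corrects the electronic barrier. For this step the calculation gives 77.7 kcal/mol in electronic energy and 75.0 kcal/mol with zero-point energy: its correction is -2.7 kcal/mol. Four in five of 120 counted steps of the class show a correction from -3.4 kcal/mol to -1.7 kcal/mol, median -2.5 kcal/mol; this step's correction lies inside that range. On a further step of the class take 2.5 kcal/mol off the electronic barrier and keep a margin of 0.9 kcal/mol: that held in at least four of five counted steps. On this step the rule predicts 75.2 kcal/mol, the calculation finds 75.0 kcal/mol, 0.2 kcal/mol away, inside the margin.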